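Start with what hangs on each reacting atom. In `CCC=[C:9]=[O:6]` the central ketene carbon is C9, double-bonded to O6, and the carbon next to it carries an ethyl group and a hydrogen. That ethyl group sits beside the reacting atoms and on none of them. In `CO[C:8](C)=[C:5]=O` the central ketene carbon is C5, which has its own oxygen, and its neighbour C8 carries a methyl group and a methoxy group. Those two groups sit directly on a reacting atom. C8 has no hydrogen on it; the carbon next to C9 keeps one.

Now read the other side of the arrow. The product `CC/C=[C:9]1/[O:6][C:5](=O)[C@:8]1(C)OC` has a four-membered ring made of three carbons and one oxygen. O6 becomes the ring oxygen. The oxygen on C5 stays outside the ring as a carbonyl oxygen. C8 becomes a ring carbon that keeps its methyl and methoxy groups, and it is drawn with a set configuration. The ethyl-bearing carbon stays outside the ring, double-bonded to C9. Two bonds form, C8-C9 and C5-O6. C8-C5 drops to a single bond, and C9-O6 drops to a single bond.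

The step drawn here, read from left to right, is a [2+2] cycloaddition of two ketenes to a 4-alkylidene beta-lactone (the diketene type).

The forecaster reasoned that the methoxy oxygen would make C8 the most nucleophilic site of the pair, but that reason is mistaken: a methoxy group donates to the far carbon of the double bond, and it is the ketene oxygen that makes C8 nucleophilic. It reasoned that C9 would be the most electrophilic site. Attack of C8 on C9 should therefore be the first event. The forecaster pictured electron density pushed onto O6 and an enolate-like unit on the ethylketene side. It expected C5 to be left acylium-like. O6 should then swing in and close C5-O6 as a later collapse. The change at C8-C9 was thus expected to come before the change at C5-O6.

The forecaster thought the methoxy group would help carry positive charge on C5, which is probably mistaken: C8 becomes saturated as it bonds to C9, cutting the methoxy group off from conjugation with C5. It thought the ethyl group would do little to oppose charge on O6. Charge separation on the way down should then be pronounced enough to give the path two stages. The first would be carbon-carbon bonding through the transition state, and the second would be ring closure through oxygen. The forecaster expected no separate minimum between them. The transition state should sit in a central position, with C8-C9 well advanced and the ring not yet closed. The forecaster reasoned that the methoxy group would lower the barrier and that the loss of two cumulated double bonds would keep it up. From this the forecaster guessed a figure.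

Now the calculation. Unless something else is named, an energy here is an electronic energy at B3LYP-D3(BJ)/def2-SVP in the gas phase, and a barrier is counted from the complex of the two partners. The bond orders are of Wiberg's kind, in the IAO basis. The things to look at along the path are the two new bonds, C8-C9 and C5-O6, each with a length and a bond order. 2% into the stretch of the path in which the bonds change, the electronic energy at B3LYP-D3(BJ)/def2-SVP in the gas phase stands at 12.7 kcal/mol above the complex of the two partners; C8-C9 is 2.51 Å long (bond order 0.07), C5-O6 is 2.51 Å long (0.03).

Next comes the top of the climb. Where does the transition state lie? The transition state lies at 30% of the stretch of the path in which the bonds change. Which of the two new bonds has got further at that spot? C8-C9 is further along than C5-O6 at the transition state. The blind forecast that the transition state would be central does not hold: judged by how far the bond changes have come, the transition state is early.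

How high is that top? The climb comes out as a barrier in electronic energy above the complex of the two partners at B3LYP-D3(BJ)/def2-SVP in the gas phase that comes to 19.7 kcal/mol. Next to it stands a barrier in electronic energy above the complex of the two partners at ωB97M-V/def2-TZVP//B3LYP-D3(BJ)/def2-SVP in the gas phase that comes to 20.9 kcal/mol. For the number itself, the blind forecast of 22.0 kcal/mol for the barrier in electronic energy above the complex of the two partners at B3LYP-D3(BJ)/def2-SVP in the gas phase was 2.3 kcal/mol too high.

Do the two bonds change together or one after the other? C8-C9 is half changed at 41% of the stretch of the path in which the bonds change, and C5-O6 is half changed at 57% of that stretch. The blind forecast that C8-C9 would change before C5-O6 along the path holds: along the path C5-O6 lags behind C8-C9. And the shape of the whole change? The forecast that the path would run in two stages does not hold: along the path the bonds change in one stage.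

Back to the same two bonds, this time on the way down. 74% into the stretch of the path in which the bonds change, the electronic energy at B3LYP-D3(BJ)/def2-SVP in the gas phase stands at 8.7 kcal/mol below the complex of the two partners; C8-C9 is 1.63 Å long (bond order 0.83), C5-O6 is 1.62 Å long (0.73). The point at 74% of that stretch is not the path's end: its energy stands 25.6 kcal/mol above the minimum at the product end of the path. The calculation gives a reaction energy in electronic energy between the minima at the two ends of the path at B3LYP-D3(BJ)/def2-SVP in the gas phase that comes to -34.3 kcal/mol.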